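The bonds to be made and changed stand in the drawn step `COC(=O)C[C:4]#[N+:2][N-:5]/[CH:9]=[CH:6]/C>>COC(=O)C[C:4]1=[N:2][N:5]=[CH:9][C@@H:6]1C`. C4-C6 forms, and it is the one new bond. C9-C6 drops to a single bond, and N5-C9 rises to a double bond. The triple bond C4-N2 becomes a double bond in the product. C4 carries the methylene group that bears the ester group, and C6 carries the methyl group. The product `COC(=O)CC1=NN=C[C@@H]1C` has a five-membered ring. The step drawn here, read from left to right, is a 1,5-electrocyclisation of an N-vinyl nitrile imine.

What remains open is the height of this step. Is "the barrier" one number at all? Does the figure move from one kind of energy to the next? From which point does the count begin?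

How high is the saddle point? A number needs a convention, and here the level is ωB97M-V/def2-TZVP//B3LYP-D3(BJ)/def2-SVP in the gas phase, the energies are given in electronic energy and a barrier is counted from the reactant at its lowest located minimum, unless something else is named. On that footing, the climb from `C/C=C/[N-][N+]#CCC(=O)OC` to the saddle point comes out as a barrier of 12.9 kcal/mol above the reactant at its lowest located minimum, in electronic energy at ωB97M-V/def2-TZVP//B3LYP-D3(BJ)/def2-SVP in the gas phase.

What happens once vibration enters the count? With the zero-point term included, the saddle point stands at a barrier of 12.2 kcal/mol above the reactant at its lowest located minimum, in electronic energy with zero-point energy at ωB97M-V/def2-TZVP//B3LYP-D3(BJ)/def2-SVP in the gas phase. Enthalpy comes next, with a barrier of 11.6 kcal/mol above the reactant at its lowest located minimum, in enthalpy at ωB97M-V/def2-TZVP//B3LYP-D3(BJ)/def2-SVP in the gas phase.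

The free energy of activation is the difference in Gibbs free energy between the saddle point and the starting minimum, at a stated temperature and standard state. For this step the calculation has a barrier of 13.5 kcal/mol above the reactant at its lowest located minimum, in free energy (harmonic, 1 atm) at ωB97M-V/def2-TZVP//B3LYP-D3(BJ)/def2-SVP in the gas phase. The low modes can be handled in another way, and that treatment brings a barrier of 13.1 kcal/mol above the reactant at its lowest located minimum, in free energy (low modes after Grimme, 1 atm) at ωB97M-V/def2-TZVP//B3LYP-D3(BJ)/def2-SVP in the gas phase.

The standard state is the last thing to change. The harmonic treatment then stands at a barrier of 13.5 kcal/mol above the reactant at its lowest located minimum, in free energy (harmonic, 1 M) at ωB97M-V/def2-TZVP//B3LYP-D3(BJ)/def2-SVP in the gas phase. The treatment of the low modes after Grimme stands at a barrier of 13.1 kcal/mol above the reactant at its lowest located minimum, in free energy (low modes after Grimme, 1 M) at ωB97M-V/def2-TZVP//B3LYP-D3(BJ)/def2-SVP in the gas phase.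

From where is the climb counted? The step starts from one molecule, with no partner to separate from it. A second starting point is the end of the path itself, where the saddle point has a barrier of 12.9 kcal/mol above the minimum at the reactant end of the path, in electronic energy at ωB97M-V/def2-TZVP//B3LYP-D3(BJ)/def2-SVP in the gas phase.

Where does the step lead?

The ring closure shows a -51.5 kcal/mol reaction energy between the minima at the two ends of the path, in electronic energy at ωB97M-V/def2-TZVP//B3LYP-D3(BJ)/def2-SVP in the gas phase.

The geometry level has a -38.8 kcal/mol reaction energy between the minima at the two ends of the path, in electronic energy at B3LYP-D3(BJ)/def2-SVP in the gas phase.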